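The question set is to follow one reaction along its path, from the two partners to the ring, and to say where the transition state lies and how high its barrier stands.

In the nitrone `C1CC1[N+:5](=[CH2:6])[O-:3]`, C6 is a methylene end with two hydrogens, joined by a double bond to N5. N5 bears the formal positive charge and carries a cyclopropyl group as well as O3, and O3 bears the formal negative charge. In the alkyne `C[C:4]#[C:8]c1ccccc1F`, C4 and C8 are joined by a triple bond and neither has a hydrogen. C4 carries a methyl group. C8 carries a phenyl ring with fluorine on the ring carbon next to the point of attachment.

The reaction as drawn is `C1CC1[N+:5](=[CH2:6])[O-:3].C[C:4]#[C:8]c1ccccc1F>>C[C:4]1=[C:8](c2ccccc2F)[CH2:6][N:5](C2CC2)[O:3]1`. As drawn, from left to right, this step is a 1,3-dipolar cycloaddition of a nitrone to an alkyne.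

Two bonds form, C6-C8 and O3-C4. The methylene end is joined to the carbon that bears the fluorinated ring, and the oxygen to the carbon that bears the methyl group. C6-N5 drops to a single bond. C8-C4 is drawn triple in the alkyne and double in the drawn ring. The cyclopropyl group stays on N5, which is now bonded to C6 and O3. The product `CC1=C(c2ccccc2F)CN(C2CC2)O1` has a five-membered ring.

Here the level is B3LYP-D3(BJ)/def2-SVP in the gas phase, energies are told in electronic energy and a barrier is measured from the complex of the two partners, save where something else is named. Bond orders are Wiberg bond orders in the IAO basis.

On the reactant side of the stretch, the atoms to look at are C6 and C8, and O3 and C4. 2% of the way along the stretch of the path in which the bonds change, the electronic energy at B3LYP-D3(BJ)/def2-SVP in the gas phase lies 10.4 kcal/mol above the complex of the two partners; C6-C8 measures 2.71 Å (bond order 0.05), O3-C4 measures 2.49 Å (0.06).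

Where does the transition state lie? The transition state comes at 44% of the stretch of the path in which the bonds change.

How high is its barrier? The calculation finds a barrier of 19.2 kcal/mol at B3LYP-D3(BJ)/def2-SVP in the gas phase, in electronic energy, above the complex of the two partners. Beside it stands a barrier of 20.7 kcal/mol at ωB97M-V/def2-TZVP//B3LYP-D3(BJ)/def2-SVP in the gas phase, in electronic energy, above the complex of the two partners.

How far have the two forming bonds changed at that point? At the transition state the two forming bonds stand, on average, at 33% of their change in bond order; under 40% counts as early and over 60% as late, so it is early; the per cent of the stretch measures something else, the place on the way. The path runs in one stage.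

On the product side of the transition state, the atoms to read are once again C6 and C8, and O3 and C4. 77% of the way along the stretch of the path in which the bonds change, the electronic energy at B3LYP-D3(BJ)/def2-SVP in the gas phase lies 0.9 kcal/mol below the complex of the two partners; C6-C8 measures 1.74 Å (bond order 0.82), O3-C4 measures 1.72 Å (0.75).

The point at 77% of that stretch is not the path's end: its energy stands 35.1 kcal/mol above the minimum at the product end of the path. The step has a reaction energy of -36.0 kcal/mol at B3LYP-D3(BJ)/def2-SVP in the gas phase, in electronic energy, between the minima at the two ends of the path.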